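Question: for the addition of the allyl boronic ester `[CH2:1]=[CH:7][CH2:5][B:2]1OCCO1` to the aldehyde `C[CH:6]=[O:9]`, which gives `C=CC[C@H](C)OB1OCCO1`, where on the path does the transition state lie, in what sequence do the bonds change, and how high is the barrier?

Start with the groups on the reacting atoms. B2 carries the two oxygens of a five-membered diol ester ring and the methylene carbon C5. C5 is joined to C7, and C7 is doubly bonded to the terminal carbon C1. In the aldehyde, C6 bears a methyl group, a hydrogen and the doubly bonded O9. With labels the reaction is `C1CO[B:2]([CH2:5][CH:7]=[CH2:1])O1.C[CH:6]=[O:9]>>C[C@@H:6]([CH2:1][CH:7]=[CH2:5])[O:9][B:2]1OCCO1`. Two bonds form, C1-C6 and B2-O9. One bond, C5-B2, breaks. C7-C5 rises to a double bond, C1-C7 drops to a single bond, and O9-C6 drops to a single bond. At the transition state the reacting atoms form a ring of six atoms, and the path treated is the boat.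

From the structures alone, a forecaster reasoned as follows. The forecaster thought that the two ester oxygens feed the empty orbital on boron, so that boron should take up the carbonyl oxygen only reluctantly. It reasoned that eclipsing within the boat and the nearness of the methyl group to the allyl chain should add to the cost, and that the barrier would come out accordingly. The forecaster pictured the contact of boron and oxygen as the interaction that would develop first, since it should polarise C6 for attack by C1. The carbon-boron bond was expected to let go only once the carbon-carbon bond had come some way. The forecaster concluded that the transition state would be central. It expected one stage with no intermediate.

Now the path itself, from the reactant end. Two conventions come first: the bond orders are of Wiberg's kind, in the IAO basis and the charges are IAO charges; and what follows is electronic energy at B3LYP-D3(BJ)/def2-SVP in the gas phase wherever nothing else is named, with each barrier counted from the complex of the two partners.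

The place to look at the start is the contact between boron and the carbonyl oxygen, set beside the two carbon bonds. 51% into the stretch of the path in which the bonds change, the electronic energy at B3LYP-D3(BJ)/def2-SVP in the gas phase stands at 12.8 kcal/mol above the complex of the two partners; C1-C6 is 2.56 Å long (bond order 0.13), B2-O9 is 1.61 Å long (0.61), C5-B2 is 1.68 Å long (0.79).

Where does the saddle point come? In the calculation the transition state comes at 66% of the stretch of the path in which the bonds change. The climb to it is a 15.0 kcal/mol barrier in electronic energy above the complex of the two partners at B3LYP-D3(BJ)/def2-SVP in the gas phase. On the same geometries, the second level gives an 18.3 kcal/mol barrier in electronic energy above the complex of the two partners at ωB97M-V/def2-TZVP//B3LYP-D3(BJ)/def2-SVP in the gas phase. On the height: the blind forecast of 26.0 kcal/mol for the barrier in electronic energy above the complex of the two partners at B3LYP-D3(BJ)/def2-SVP in the gas phase came out 11.0 kcal/mol too high.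

Beyond the top, look at the carbon-carbon contact and at the bond from boron to the methylene carbon. 74% into the stretch of the path in which the bonds change, the electronic energy at B3LYP-D3(BJ)/def2-SVP in the gas phase stands at 12.7 kcal/mol above the complex of the two partners; C1-C6 is 2.03 Å long (bond order 0.56), B2-O9 is 1.45 Å long (0.87), C5-B2 is 1.92 Å long (0.45).

Do the bonds change one after the other? For the two new bonds, along the path B2-O9 changes before C1-C6. For the carbon-carbon bond and the bond that breaks, along the path C1-C6 and C5-B2 change together. As to boron's two bonds, the blind forecast that B2-O9 would change before C5-B2 along the path holds: along the path B2-O9 changes before C5-B2.

The forecast that the path would run in one stage holds: along the path the bonds change in one stage.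

Concerning the location of the saddle point, the forecast that the transition state would be central holds: judged by how far the bond changes have come, the transition state is central.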